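Start with what is drawn. In `Fc1cccc([C:4](=[CH2:8])/[CH:5]=[CH:2]\[CH3:3])c1` the carbon C4 carries the fluorophenyl ring and a terminal methylene group, C8. C4 is joined to C5, C5 to C2, and C2 bears the methyl carbon C3 with the hydrogen H3. In `Fc1cccc(/[C:4]([CH3:8])=[CH:5]/[CH:2]=[CH2:3])c1` that hydrogen stands on the other end of the chain. H3-C3 breaks and H3-C8 forms. C3-C2 rises to a double bond, and C5-C4 rises to a double bond. C2-C5 drops to a single bond, and C4-C8 drops to a single bond. The fluorine sits on the ring, away from all of the reacting atoms.

From the structures alone the forecaster reasoned that the hydrogen would pass from one end of the diene to the other in one cyclic move. It expected a high climb, since one bond to hydrogen would have to stretch while the new one would be only partly made. The forecaster argued that the chain would also have to be kept in a compact shape at some cost. The aryl ring was expected to help the delocalised saddle point somewhat through conjugation at C4. For the reaction energy, the forecaster thought that the added substituent on the new internal double bond should leave the product somewhat the more stable side.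

Now to the energies, and the convention comes ahead of them: barriers are counted from the reactant at its lowest located minimum; unless something else is named they are given in electronic energy, in the gas phase, at ωB97M-V/def2-TZVP//B3LYP-D3(BJ)/def2-SVP. For the hydrogen shift the calculation finds a barrier of 36.8 kcal/mol in electronic energy above the reactant at its lowest located minimum at ωB97M-V/def2-TZVP//B3LYP-D3(BJ)/def2-SVP in the gas phase. On the climb, the blind forecast of 35.0 kcal/mol for the barrier in electronic energy above the reactant at its lowest located minimum at ωB97M-V/def2-TZVP//B3LYP-D3(BJ)/def2-SVP in the gas phase came out 1.8 kcal/mol too low, which counts as a hit. The blind forecast of -3.0 kcal/mol for the reaction energy in electronic energy between the separate, relaxed molecules of the two sides at ωB97M-V/def2-TZVP//B3LYP-D3(BJ)/def2-SVP in the gas phase came out 1.0 kcal/mol too low, which counts as a hit.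

That was the bare electronic energy. With the vibrations of the molecule counted in, the same saddle point shows a barrier of 34.2 kcal/mol in electronic energy with zero-point energy above the reactant at its lowest located minimum at ωB97M-V/def2-TZVP//B3LYP-D3(BJ)/def2-SVP in the gas phase. The enthalpy of activation is the difference in heat content between saddle point and starting material, thermal terms included. Here it comes out as a barrier of 33.5 kcal/mol in enthalpy above the reactant at its lowest located minimum at ωB97M-V/def2-TZVP//B3LYP-D3(BJ)/def2-SVP in the gas phase. The next kind of energy yields a barrier of 35.2 kcal/mol in free energy (harmonic, 1 atm) above the reactant at its lowest located minimum at ωB97M-V/def2-TZVP//B3LYP-D3(BJ)/def2-SVP in the gas phase. Treating the soft vibrations in the other way leaves a barrier of 34.9 kcal/mol in free energy (low modes after Grimme, 1 atm) above the reactant at its lowest located minimum at ωB97M-V/def2-TZVP//B3LYP-D3(BJ)/def2-SVP in the gas phase. At the other standard state the figure is a barrier of 34.9 kcal/mol in free energy (low modes after Grimme, 1 M) above the reactant at its lowest located minimum at ωB97M-V/def2-TZVP//B3LYP-D3(BJ)/def2-SVP in the gas phase.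

Then there is the question of where the count begins. Followed back from the saddle point, the path ends in a minimum of its own, and from there the computed climb is a barrier of 37.0 kcal/mol in electronic energy above the minimum at the reactant end of the path at ωB97M-V/def2-TZVP//B3LYP-D3(BJ)/def2-SVP in the gas phase.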